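Let us begin with which groups sit on the reacting atoms in `CC(=O)OC[C:9](=[C:7]=[O:5])[C:3](C)=[O:8].C[C:6]#[CH:2]>>CC(=O)OC[c:9]1[c:7](=[O:5])[c:6](C)[cH:2][o:8][c:3]1C`. As drawn, from left to right, this step is a [4+2] cycloaddition of an alpha-oxoketene with an alkyne to a 4H-pyran-4-one.

What do you have on the left? The oxoketene `CC(=O)OC[C:9](=[C:7]=[O:5])[C:3](C)=[O:8]` contains a cumulated chain that runs from C9 through C7 to O5: this is its ketene unit. C9 carries two further groups. One is an acetoxymethyl group, attached through its methylene carbon. The other is an acetyl group, whose carbonyl carbon is C3 and whose carbonyl oxygen is O8, and C3 also carries a methyl group.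

And the partner? Propyne, `[CH:2]#[C:6]C`, has its triple bond between C2 and C6. C2 is the terminal carbon and carries one hydrogen, while C6 carries a methyl group.

Now, which bonds must change as you go from left to right? Two bonds form. O8-C2 joins the acetyl oxygen to the terminal alkyne carbon. C7-C6 joins the ketene carbon to the methyl-bearing alkyne carbon.

What happens to the bonds already there? C3-C9 rises to a double bond. O8-C3 drops to a single bond, and C9-C7 drops to a single bond as well. The C2-C6 triple bond becomes a double bond. The ester of the acetoxymethyl group has no bond on this list.

How is the new ring built? Four of its atoms come from the oxoketene: C3, O8, C7 and C9. The other two, C2 and C6, come from propyne. The product `CC(=O)OC[c:9]1[c:3](C)[o:8][cH:2][c:6](C)[c:7]1=[O:5]` is therefore a six-membered ring with O8 as its ring oxygen. In it, C7 bears O5 as a ring ketone, C2 its hydrogen, C6 and C3 a methyl group each, and C9 the acetoxymethyl group.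

In this class two molecules meet at the saddle point; level, geometries and harmonic frequencies: B3LYP-D3(BJ)/def2-SVP; ideal gases, 298.15 K, 1 atm each; barriers count from the separated molecules. From electronic to Gibbs free energy a barrier adds three changes: zero-point energy, thermal enthalpy, and entropy times minus the temperature. In electronic energy 21.6 kcal/mol, in free energy 35.0 kcal/mol: this reaction's correction comes to +13.4 kcal/mol. Two molecules become one unit at the saddle point, so free motion turns into vibration: the entropy term alone comes to +13.1 kcal/mol. 239 reactions of the class are counted: their median correction is +12.7 kcal/mol, and four of five run from +11.4 kcal/mol to +13.9 kcal/mol; here it lies inside that range. Among these reactions a correction of +12.7 kcal/mol brought the electronic barrier to the one in free energy, within a margin of 1.3 kcal/mol, in at least four cases in five. This reaction's own sum, 34.3 kcal/mol, misses the computed 35.0 kcal/mol by 0.7 kcal/mol: inside the margin. B3LYP-D3(BJ)/def2-SVP puts this step's electronic barrier too low: on the same geometries ωB97M-V/def2-TZVP gives 29.0 kcal/mol.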